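At the reactant end of the path stand two partners, one charged and one neutral, and the whole step can be written in a single line: `N#CC[C:7](CC#N)=[N+:3]([O-])[O-].C[CH:4]=[O:9]>>C[C@@H:4]([C:7](CC#N)(CC#N)[N+:3](=O)[O-])[O-:9]`.

As drawn, from left to right, this step is an addition of a nitronate to an aldehyde, the carbon-carbon step of the Henry reaction.

Start with the left partner. C7 carries two methylene arms, each ending in a cyano group, and these arms are alike as drawn. C7 is also joined to N3 by a drawn double bond. N3 bears two oxygens; the nitrogen carries a formal positive charge and each oxygen a formal negative charge. In the other partner, C4 carries a methyl group and a hydrogen and is joined to O9 by a double bond.

Now the right side of the arrow. C7-C4 is the new bond, and it joins the two partners into one molecule. C7-N3 drops to a single bond, and one oxygen on N3 is now drawn with a double bond to that nitrogen, which gives a nitro group on C7. C4-O9 drops to a single bond, and O9 carries a formal negative charge. C4 now holds four different groups, and the product is drawn with one configuration there. The cyano groups and the methyl group are drawn alike on both sides, and each side carries one net negative charge.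

Now the path itself. Barriers are counted from the complex of the two partners; unless something else is named they are given in electronic energy, in a conductor-like polarizable continuum model of dimethyl sulfoxide, at B3LYP-D3(BJ)/ma-def2-SVP (with p functions on hydrogen); the geometries were optimised in that medium too. The bond orders are of Wiberg's kind, in the IAO basis and the charges are IAO charges.

The bond to look at is C7-C4. 23% into the stretch of the path in which the bonds change, the electronic energy at B3LYP-D3(BJ)/ma-def2-SVP (with p functions on hydrogen) in a conductor-like polarizable continuum model of dimethyl sulfoxide stands at 2.9 kcal/mol above the complex of the two partners; C7-C4 is 2.50 Å long (bond order 0.10).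

Where on the path does the change in C7-C4 reach its midpoint? C7-C4 is half changed at 69% of the stretch of the path in which the bonds change.

Where does the transition state lie? The transition state comes at 78% of that stretch. Judged by how far the bond change has come at the transition state, 64% (under 40% early, over 60% late), the transition state is late; the per cent of the stretch says where it lies on the way, which is another measure. The path has a single stage.

How high is the barrier at that saddle point? The calculation gives an 8.1 kcal/mol barrier in electronic energy above the complex of the two partners at B3LYP-D3(BJ)/ma-def2-SVP (with p functions on hydrogen) in a conductor-like polarizable continuum model of dimethyl sulfoxide. Right beside it stands an 8.7 kcal/mol barrier in electronic energy above the complex of the two partners at ωB97M-V/def2-TZVP//B3LYP-D3(BJ)/ma-def2-SVP (with p functions on hydrogen) in a conductor-like polarizable continuum model of dimethyl sulfoxide.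

Look now at C7-C4. 98% into the stretch of the path in which the bonds change, the electronic energy at B3LYP-D3(BJ)/ma-def2-SVP (with p functions on hydrogen) in a conductor-like polarizable continuum model of dimethyl sulfoxide stands at 7.0 kcal/mol above the complex of the two partners; C7-C4 is 1.72 Å long (bond order 0.74). For the step as a whole, the calculation finds a reaction energy in electronic energy between the minima at the two ends of the path at B3LYP-D3(BJ)/ma-def2-SVP (with p functions on hydrogen) in a conductor-like polarizable continuum model of dimethyl sulfoxide that comes to 6.6 kcal/mol.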